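Which bonds have to be made and broken between the labelled atoms in `CC(C)C[C:6](=[CH2:8])[N-:1][N+:2]#[C:3]C>>CC(C)C[C:6]1=[N:1][N:2]=[C:3](C)[CH2:8]1`? As drawn, from left to right, this step is a 1,5-electrocyclisation of an N-vinyl nitrile imine. Take the left-hand side, the open chain, and read it from the methylene end, as you would with a pencil on the drawing. C8 is a terminal carbon with two hydrogens, and it is doubly bonded to C6. C6 carries the isobutyl group and is bonded to N1. N1 bears the formal negative charge and has no hydrogen on it. Its neighbour N2 bears the formal positive charge and is triply bonded to C3. C3 carries a methyl group as its one substituent. You now have a chain of five heavy atoms in a row: C8, C6, N1, N2, C3. What has to be made? C3-C8 forms, and that is the one new bond, joining the two ends of the chain. What has to be broken? You lose no bond outright, and the other changes you can read off the drawing are changes of order. C6-C8 drops to a single bond. N1-C6 rises to a double bond. C3-N2 is triple on the left and double on the right. And the formal charges? The right-hand side shows none on either nitrogen. What you get is a neutral five-membered ring of C3, C8, C6, N1 and N2, with C8 as a ring methylene between the two carbons that bear the methyl and isobutyl groups. No atom enters or leaves, so you are looking at two isomers. Counted from the reactant at its lowest located minimum; in this class one molecule passes through the saddle point; all at B3LYP-D3(BJ)/def2-SVP, geometries and harmonic frequencies too, as an ideal gas at 298.15 K and 1 atm. A Gibbs free energy of activation adds to the electronic barrier the changes in zero-point energy, thermal enthalpy and, times minus the temperature, entropy. This reaction's barrier: 17.7 kcal/mol in electronic energy, 17.7 kcal/mol in free energy; the correction is 0.0 kcal/mol. 99 reactions of the class are counted: their median correction is +0.7 kcal/mol, and four of five run from -0.1 kcal/mol to +1.2 kcal/mol; here it lies inside that range. For a further reaction of the class: its electronic barrier plus 0.7 kcal/mol, margin 0.8 kcal/mol: enough in at least four of five counted reactions. For this reaction the sum is 18.4 kcal/mol, the computed barrier 17.7 kcal/mol: a gap of 0.7 kcal/mol, inside the margin.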